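`C[NH:7][CH:6](C)[N:4]=[C:8](N)N`

Notes on this step, for later. Start with the drawing. C6 carries a methyl group and a hydrogen and is bonded to two nitrogens: N7, which carries its own methyl group and a hydrogen, and N4, which is double-bonded to C8. C8 also carries two amino groups.

Written out, the step is `C[NH:7][CH:6](C)[N:4]=[C:8](N)N>>C[NH:7][C:8](N)(N)/[N:4]=[CH:6]\C`.

So the methylamino nitrogen moves from C6 over to C8, and C8 ends up with four nitrogens on it. Bond by bond: N7-C8 forms, C6-N7 breaks, C8-N4 drops to a single bond and C6-N4 rises to a double bond. N4 keeps both of its neighbours; what changes there is which side has the double bond. The two amino groups on C8 stay where they are, and so does the methyl group on C6. At the saddle point the reacting atoms N7, C6, N4 and C8 form a ring of four atoms.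

The saddle point and the minima on both sides were optimised at B3LYP-D3(BJ)/def2-SVP in the gas phase. Every other level here is a single point on those structures. Open questions: how high is the barrier for this move, what is the reaction energy, and how far do these two numbers differ from level to level?

What follows is electronic energy at B3LYP-D3(BJ)/def2-SVP in the gas phase wherever nothing else is named, with each barrier counted from the minimum at the reactant end of the path. The optimised structures give a barrier of 70.0 kcal/mol in electronic energy above the minimum at the reactant end of the path at B3LYP-D3(BJ)/def2-SVP in the gas phase. Alongside it the calculation has a reaction energy of 23.4 kcal/mol in electronic energy between the minima at the two ends of the path at B3LYP-D3(BJ)/def2-SVP in the gas phase.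

Now the dispersion term. With it taken away and the basis set unchanged, the single points come to a barrier of 70.9 kcal/mol in electronic energy above the minimum at the reactant end of the path at B3LYP/def2-SVP//B3LYP-D3(BJ)/def2-SVP in the gas phase. The second number from these single points is a reaction energy of 24.0 kcal/mol in electronic energy between the minima at the two ends of the path at B3LYP/def2-SVP//B3LYP-D3(BJ)/def2-SVP in the gas phase. At B3LYP-D3(BJ)/def2-SVP, in electronic energy, the D3(BJ) dispersion term moves the barrier, counted from the minimum at the reactant end of the path, by 0.9 kcal/mol, which counts as about the same.

One level remains, with functional and basis set changed in one move, and its single points give a barrier of 69.9 kcal/mol in electronic energy above the minimum at the reactant end of the path at M06-2X/def2-TZVP//B3LYP-D3(BJ)/def2-SVP in the gas phase. For the two ends of the path they give a reaction energy of 21.6 kcal/mol in electronic energy between the minima at the two ends of the path at M06-2X/def2-TZVP//B3LYP-D3(BJ)/def2-SVP in the gas phase. In electronic energy in the gas phase, the change from B3LYP-D3(BJ)/def2-SVP to M06-2X/def2-TZVP//B3LYP-D3(BJ)/def2-SVP moves the barrier, counted from the minimum at the reactant end of the path, by 0.1 kcal/mol, which counts as about the same.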